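Start with the drawing: `[C:2]([c:1]1[n+](c2c([s:4]1)c(cc(C(F)(F)F)c2)[N+](=O)[O-])[O-])(=[O:3])[N:6]1[CH2:7]CCC[CH2:5]1`. Begin at the nitro group on the benzene ring, pass the trifluoromethyl group, and cross into the fused ring that holds S4 and a nitrogen carrying an oxygen. Between S4 and that nitrogen sits C1, bonded to the carbonyl carbon C2. C2 holds O3 and is bonded to N6 of a piperidine ring, where C5 and C7 are the ring carbons on N6. The moving part is C2-N6, the bond in your question: how much energy does the turn about it take? The motion is a rotation around the bond from carbon to nitrogen of a tertiary amide. Before the turn C5 stands on the side of O3, and after the turn C7 does. The drawing makes C5 and C7 equivalent: the two ends differ only in how the rest is folded. The source of both geometries and energies is OrbMol v2 (a neural network potential).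

A forecaster was given the drawing, the kind of step and a note on the starting form, and no number. The forecaster took C2-N6 as partly double at the start, with the nitrogen lone pair donating into the carbonyl, and judged the two ends almost equal in energy. It reasoned that the nitro group, the trifluoromethyl group and the cationic ring nitrogen made the carbonyl hungrier for that lone pair, which ought to raise the barrier a little. Against that, it pictured the piperidine ring crowding the oxide oxygen and the ring at C1 twisting out of the amide plane, with O3 turned towards S4, and it judged that this strain on the start would lower the barrier slightly. It also thought the twisted saddle would relieve the clash between the piperidine carbons and the ring at C1. With nothing around the molecule to stabilise a polar ground state, it placed the barrier in the usual gas-phase range for tertiary aryl-type amides, the two effects roughly cancelling. Finally, it pictured the nitrogen pyramidalising at the saddle, its lone pair leaving conjugation, and C2-N6 stretching almost to a single bond.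

Gas-phase electronic energy is meant, measured from the starting minimum. The full turn costs an 18.4 kcal/mol barrier. The path began from a single initial conformer. On the barrier the forecaster named 15.0 kcal/mol, which is 3.4 kcal/mol too low. OrbMol v2 mimics ωB97M-V in def2-TZVPD. End minus start comes to 0.1 kcal/mol, and the two count as level. C2-N6 runs from 1.34 Å before the turn to 1.41 Å in the transition state and to 1.34 Å after the turn. The forecast of 1.45 Å for the axis at the saddle point turned out 0.04 Å too long. The torsion O3-C2-N6-C7 passes from about 170° through 67° at the transition state to about 5°. The torsion O3-C2-N6-C5 reads -60° at the saddle, against about -5° before the turn and about -170° after the turn. At the saddle point both groups on N6 lean toward O3, one on each face of the carbonyl plane. The sum of the three bond angles at N6 moves from 360° through about 335° in the transition structure to 360°. The group joined through C2-C1 turns as well, and the departure from flat about C2-C1 runs from about 40° before the turn to about 25° at the transition state and to about 40° after the turn. C2-C1 passes from 1.50 Å before the turn to 1.48 Å at the saddle point and to 1.50 Å after the turn. Only one of the two paths over the top was followed.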